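The bonds to be made and broken are read from the atom labels of `C[N+:3](C)(C)[N-:2][C:1](=[O:9])[c:4]1ccccn1>>C[N:3](C)C.c1cc[c:4]([N:2]=[C:1]=[O:9])nc1`. As drawn, from left to right, this step is a Curtius-type rearrangement of an N-acyl aminimide, the carbon group passing from the acyl carbon to nitrogen as the tertiary amine leaves. C4-N2 is the one bond that forms, and C4-C1 and N2-N3 are the two that break. The reactant `C[N+:3](C)(C)[N-:2][C:1](=[O:9])[c:4]1ccccn1` has no net charge. N3 carries a formal positive charge and three methyl groups, and its fourth bond goes to N2. N2 carries a formal negative charge and is bonded to N3 and C1. C1 is the acyl carbon, with three bonded neighbours: N2, O9 and C4. O9 is joined to it by a double bond. C4 is the pyridine ring carbon next to the ring nitrogen. One product, `C[N:3](C)C`, is trimethylamine, in which N3 is neutral and holds its three methyl groups. The other product, `[O:9]=[C:1]=[N:2][c:4]1ccccn1`, is a pyridyl isocyanate, in which C4 bears N2. C1-N2 rises to a double bond. C1 has two bonded neighbours in this product, N2 and O9, each joined by a double bond. Neither product carries a formal charge. The barriers told here are electronic energies, all at B3LYP-D3(BJ)/def2-SVP; the zero of every barrier is the reactant at its lowest located minimum; no structure was relaxed in a solvent model: each such model acts on the gas-phase geometries as they are. From the gas phase to a conductor-like polarizable continuum model of toluene this step's barrier goes from 32.3 kcal/mol to 35.3 kcal/mol, a shift of +3.0 kcal/mol with the change of medium. Among the steps counted for the class, 33 in all, this change of medium moves the barrier by +2.9 kcal/mol in the median; +2.3 kcal/mol to +3.2 kcal/mol covers eight of ten steps; this step, itself counted, lies within that span. Where a further step of this class comes in, add 2.9 kcal/mol to its barrier in the gas phase to estimate the one in the conductor-like model of toluene; that estimate has a margin of 0.6 kcal/mol, the span's greatest distance from the median; the margin tells how well the one medium's barrier can stand in for the other's, nothing on the continuum model's accuracy. Worked through for this step, 32.3 kcal/mol plus 2.9 kcal/mol equals 35.2 kcal/mol, beside 35.3 kcal/mol computed in the conductor-like model of toluene; the gap, 0.1 kcal/mol, lies inside the margin; had nothing been added, 3.0 kcal/mol would lie between the two.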